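Notes for later, kept to what the drawings show.

Starting structures: `[H]/[N:4]=[O+:7]/[CH2-:12]` and `C[C:10](N)=[CH2:6]`, which end as `C[C:10]1(N)[CH2:6][NH:4][O:7][CH2:12]1`, and then `[H]/N=[C:11](/C)[N:5](N=[NH2+])[C-:3]=C`, which ends as `[H]/N=[C:11](/C)[C:3](=C)/[N:5]=N/N`. The pair and its ring product make up the first reaction; the lone molecule and its open-chain product make up the second reaction.

Take the first reaction's left side atom by atom. The small partner is a chain of three heavy atoms: N4, O7, C12. N4 carries one hydrogen and is drawn with a double bond to O7. O7 carries the formal plus charge and is joined by a single bond to C12, a methylene end with the formal minus charge. The plus and the minus stand on neighbouring atoms, and the molecule as a whole is neutral. The other partner is a three-carbon alkene with an amino group. C10 carries a methyl group and the amino group, and it is joined by a double bond to C6, the methylene end of the alkene.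

Two bonds form: C10-C12 and C6-N4. Each end of the small chain gets one alkene carbon as a new neighbour. The product is a five-membered ring with three carbons, one nitrogen and one oxygen, the nitrogen and the oxygen being neighbours. Going round it: C10, C6, N4, O7, C12, and back to C10. C10-C6 drops to a single bond. The double bond between nitrogen and oxygen is also drawn single in the product, and neither formal charge remains. N4 keeps its hydrogen, now as a ring nitrogen. C10 keeps its methyl and amino groups, now as a ring carbon with those two groups outside the ring. C6 and C12 are ring methylene groups on either side of C10, one joined to N4 and the other to O7. What is there at the end that was absent at the start: a ring, made from two open molecules.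

Now the lone molecule of the second reaction. Its centre is N5, a nitrogen with three neighbours: C11, C3 and a further nitrogen. C11 carries a methyl group and a double bond to a nitrogen that bears one hydrogen. C3 carries the formal minus charge and has a double bond to a methylene end. The further nitrogen on N5 is double-bonded to an outer nitrogen with two hydrogens and the formal plus charge. This molecule is neutral as a whole too.

C3-C11 forms and C11-N5 breaks. C11 moves off N5 and onto C3, and it takes its methyl group and its double bond to nitrogen along. C3 stays on N5 and keeps its double bond to the methylene end. In the product C3 has C11, N5 and that methylene end as neighbours, and it has lost its formal charge. The chain of three nitrogens beginning at N5 is still there, but its double bond has moved: at the start it lies between the two nitrogens beyond N5, and in the product N5 is one end of it. The outer nitrogen is then a neutral amino group. Both sides of this drawing are open chains.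

Side by side now. Each start is drawn with a plus and a minus on separate atoms, and each end is drawn with neither. Each reaction makes one new carbon-carbon bond. The second bond that the first reaction forms joins carbon to nitrogen, whereas the bond that the second reaction breaks is a carbon-nitrogen bond. One drawing closes a five-membered ring and the other keeps an open chain. The first reaction has an oxygen and two nitrogens among its atoms, and the second reaction has four nitrogens and a chain of three of them. Counting the molecules on the left of each drawing, two molecules go into the first reaction, one into the second reaction; in neither is a hydrogen among the atoms whose bonds form or break.

All barriers here stand at ωB97M-V/def2-TZVP on geometries from B3LYP-D3(BJ)/def2-SVP in the gas phase; the first reaction's barriers are counted from the separated molecules, the second's from the minimum at the reactant end of the path. A frequency calculation at B3LYP-D3(BJ)/def2-SVP gives the zero-point and thermal terms; the temperature is 298.15 K.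

The first reaction's barrier in kcal/mol: electronic energy 2.6; with zero-point energy 4.1; enthalpy 3.4; free energy (harmonic, 1 atm) 16.0; free energy (low modes after Grimme, 1 M) 14.3.

For the second reaction, in kcal/mol: 17.5 in electronic energy, 15.8 with zero-point energy, 15.8 as an enthalpy, 15.9 as a free energy (harmonic, 1 atm), 15.7 as a free energy (low modes after Grimme, 1 M).

Moving the standard state from 1 atm to 1 M lowers the free-energy barrier by 1.9 kcal/mol at 298.15 K (RT ln 24.46) where two molecules become one saddle point, as in the first reaction, and leaves it as it is where one species goes in, as in the second reaction. Apart from the standard state, the last step moves the first reaction's barrier by about +0.2 and the second's by about -0.1 kcal/mol: the low modes' treatment after Grimme.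

Set the ring closure beside the shift: in electronic energy the second reaction's barrier is the higher by 14.9 kcal/mol, in free energy (low modes after Grimme, 1 M) by 1.4 kcal/mol: the gap has shrunk by 13.5 kcal/mol. One drawing joins two molecules through two new bonds, and the other moves a carbon inside one molecule. The gap between the two barriers, the first reaction's less the second's, is -14.9 kcal/mol in electronic energy and -1.4 kcal/mol in free energy (low modes after Grimme, 1 M): a change by +13.5 kcal/mol, made up of +3.2 from zero-point energy, -0.7 from the step to enthalpy, +12.5 from the step to free energy and -1.5 kcal/mol from the last step. No step moves the gap as far as the step to free energy; the step to free energy and the last step pull against each other.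

Back to the two partners of the ring closure and the lone molecule of the shift: going from enthalpy to free energy (harmonic, 1 atm) moves the first reaction's barrier by +12.6 and the second reaction's by +0.1 kcal/mol: the first reaction's step is the higher by 12.5 kcal/mol. Two whole molecules go into the ring closure, and the new bonds C10-C12 and C6-N4 tie them into one structure at the saddle point. The first reaction's step from enthalpy to free energy (harmonic, 1 atm), +12.6 kcal/mol, by its parts: +10.6 from translation, +5.2 from rotation, -3.2 kcal/mol from vibrations. A single molecule goes into the shift and is still one structure at its saddle point, where C3-C11 forms and C11-N5 breaks. Of the second reaction's step of +0.1 kcal/mol from enthalpy to free energy (harmonic, 1 atm), translation gives 0.0, rotation 0.0, the vibrations +0.1 kcal/mol. Both drawings again, two molecules on the left of one and a lone molecule on the left of the other: translation and rotation, the motion of whole molecules, move the first reaction's barrier by +15.8 and the second reaction's by 0.0 kcal/mol: in the first reaction the vibrations give back a part of what the lost motion costs. In our pair, ring closure beside shift, the step from enthalpy to free energy is the higher for the reaction from two molecules, as in 100 of 100 pairs of this kind.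

At the saddle point the two partners are one structure: what were free motions of two whole molecules are vibrations of one; that costs entropy, and so free energy at 298.15 K.

Each reaction on its own now: the step that moves the barrier most is the step from enthalpy to free energy (harmonic, 1 atm) in the first reaction (+12.6 kcal/mol) and the step from electronic energy to electronic energy with zero-point energy in the second (-1.7 kcal/mol).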